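`[H]/[N:9]=[C:7]([O:6]C)/[C:8](C)=[CH:4]/N`

A methoxy group on C7 and an amino group on C4 stand at the reacting atoms of `[H]/[N:9]=[C:7]([O:6]C)/[C:8](C)=[CH:4]/N>>C[O:6][CH:4](N)[C:8](C)=[C:7]=[NH:9]`. A carbon-oxygen bond forms, a carbon-oxygen bond breaks, a carbon-carbon single bond becomes a double bond and a carbon-carbon double bond becomes a single bond: this step and the other members of its class, steps that start from one molecule, taken from two public data sets and computed anew, share this pattern of bonds. Of a structure only the changing bonds, and which of them have an atom in common, decide on membership; 10 non-hydrogen atoms is the largest member's size. The reactant is one open-chain molecule whose backbone runs through N9, C7, C8 and C4. N9 carries one hydrogen and is double-bonded to C7. C7 has three neighbours: N9, O6 of the methoxy group, and C8, which is joined to it by a single bond. C8 carries a methyl group and is double-bonded to C4, and C4 bears one hydrogen and the amino group. O6 is the atom that changes partner: the C7-O6 bond breaks and the new C4-O6 bond forms, and the methoxy group passes from C7 to C4. C8-C4 drops to a single bond, and C7-C8 rises to a double bond. At the saddle point C4, C8, C7 and O6 form a ring of four atoms, and N9 lies outside it. In the product C4 has four neighbours, namely hydrogen, the amino nitrogen, O6 and C8, all held by single bonds, while C7 has two, C8 and N9, each held by a double bond. B3LYP-D3(BJ)/def2-SVP, gas phase, for energies, geometries and harmonic frequencies alike; in this class one molecule passes through the saddle point, and both barriers count from the minimum at the reactant end of the path. Zero-point energy is what a molecule's vibrations keep at absolute zero; a barrier takes in its change from starting point to saddle point. In electronic energy the barrier is 57.4 kcal/mol, with zero-point energy 54.9 kcal/mol: this step's correction comes to -2.5 kcal/mol. In the 284 steps counted for this class the median correction is -2.5 kcal/mol, four in five from -3.2 kcal/mol to -1.6 kcal/mol; this step's correction lies inside that range. The rule to carry over: electronic barrier less 2.5 kcal/mol gives the barrier with zero-point energy, within 0.9 kcal/mol for at least four in five counted steps. Here: 57.4 kcal/mol less 2.5 kcal/mol leaves 54.9 kcal/mol, against 54.9 kcal/mol computed: 0.0 kcal/mol apart, inside the margin.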